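Which bonds have to be made and broken in `O=[c:8]1[o:3][n:9][c:7](-[c:5]2cccc(Cc3ccccc3)c2)[o:1]1>>O=[C:8]=[O:3].c1ccc(Cc2ccc[c:5]([N:9]=[C:7]=[O:1])c2)cc1`? As drawn, from left to right, this step is a loss of carbon dioxide from a dioxazolone to an isocyanate (the Lossen type). Three bonds break: C5-C7, N9-O3 and C8-O1. One bond forms: C5-N9. Two of the remaining bonds change as well: C7-O1 rises to a double bond, and O3-C8 rises to a double bond.

What are you looking at on the left? Take `O=[c:8]1[o:3][n:9][c:7](-[c:5]2cccc(Cc3ccccc3)c2)[o:1]1` and walk round its five-membered ring, and you meet C8, O3, N9, C7 and O1, with O1 closing back onto C8. That gives you two carbons, two oxygens and one nitrogen in the ring, and the nitrogen has an oxygen as its neighbour. C8 sits between the two ring oxygens and carries a third oxygen outside the ring, as a carbonyl group. C7 sits between N9 and O1 and bears a benzene ring, joined through C5. What does that benzene ring carry? It has a benzyl group in the meta position to C5, a methylene linking it to a second benzene ring. You can see that the benzyl group stands on none of the reacting atoms, and that none of the five ring atoms bears a hydrogen.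

And on the right? The five-membered ring is gone, and two molecules stand in its place. One is carbon dioxide, `O=[C:8]=[O:3]`, in which C8 bears O3 and its carbonyl oxygen. The other is `[O:1]=[C:7]=[N:9][c:5]1cccc(Cc2ccccc2)c1`, in which C5 now bears N9, and C7 bears N9 and O1 through double bonds on both sides.

On geometries from B3LYP-D3(BJ)/def2-SVP throughout: electronic energies in the gas phase, with barriers from the reactant at its lowest located minimum. +3.0 kcal/mol: by so much this step's barrier moves from B3LYP-D3(BJ)/def2-SVP, 42.0 kcal/mol, to ωB97M-V/def2-TZVP, 45.0 kcal/mol. That move has a median of +3.4 kcal/mol in its class (132 steps computed alike) and runs from +2.7 kcal/mol to +4.7 kcal/mol in eight of ten: this step lies inside that span. In eight of ten or more of these steps the class's median, added to the barrier at B3LYP-D3(BJ)/def2-SVP, gave the barrier at ωB97M-V/def2-TZVP to within 1.3 kcal/mol: on a next step of the class computed alike allow for that much. This step's own sum, 45.4 kcal/mol, misses its barrier at ωB97M-V/def2-TZVP by 0.4 kcal/mol: within the allowance.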